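`CC(=O)[C:4]1=[CH:2][CH:10]=[C:3](C)[CH2:5][S:6](=O)(=O)[CH2:7]1`

Bonds to track here: C5-S6 and C7-S6, in `CC(=O)[C:4]1=[CH:2][CH:10]=[C:3](C)[CH2:5][S:6](=O)(=O)[CH2:7]1>>CC(=O)[C:4](/[CH:2]=[CH:10]\[C:3](C)=[CH2:5])=[CH2:7].O=[S:6]=O`. As drawn, from left to right, this step is a cheletropic loss of sulfur dioxide from a 2,7-dihydrothiepine 1,1-dioxide to a hexa-1,3,5-triene whose middle double bond is cis along the chain.

Reactant first. It is a seven-membered ring holding one sulfur atom and six carbons. S6 carries two double-bonded oxygens and sits between the methylene carbons C5 and C7. C5 is attached to C3, which bears a methyl group; C7 is attached to C4, which bears an acetyl group. The ring's two carbon-carbon double bonds are C2-C4 and C3-C10, and C2 and C10, each carrying one hydrogen, are joined by a single bond.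

The product side has two molecules. One is sulfur dioxide, made up of S6 and its two oxygens. The other is an open chain of six carbons, running C5, C3, C10, C2, C4, C7, with the methyl group on C3 and the acetyl group on C4. C5-S6 and C7-S6 are gone there, and C5 and C7 are now terminal methylene carbons. C5-C3 rises to a double bond, C4-C7 rises to a double bond and C10-C2 rises to a double bond. C3-C10 drops to a single bond and C2-C4 drops to a single bond.

All energies are electronic energies in the gas phase; reaction energies are differences between the separate, relaxed molecules of the two sides; the two levels differ in how the energy is computed, not in the structures: the geometries are those of B3LYP-D3(BJ)/def2-SVP. This step's reaction energy reads 13.5 kcal/mol at B3LYP/def2-SVP and 23.1 kcal/mol at B3LYP-D3(BJ)/def2-SVP, a shift of +9.6 kcal/mol. Over 137 counted steps of this class, the same change of level shifts the reaction energy by +8.9 kcal/mol in the median, by +8.4 kcal/mol to +9.9 kcal/mol in eight of ten; this step is among those counted and lies inside that span. For a further step of this class, the class's rule gives that step's reaction energy at B3LYP-D3(BJ)/def2-SVP as the one at B3LYP/def2-SVP plus 8.9 kcal/mol, allowing 1.0 kcal/mol, as far as that span reaches from the median; what the margin covers is the shift's spread among the counted steps, not the error of either level. Applied to this step, the rule turns 13.5 kcal/mol into 22.4 kcal/mol (plus 8.9 kcal/mol); the calculation at B3LYP-D3(BJ)/def2-SVP has 23.1 kcal/mol; the difference, 0.7 kcal/mol, is inside the margin.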